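`C[S:5]C1CC1.Fc1ccc([C:2](=[O:7])[O:4][OH:1])cc1`

Atom S5 carries a methyl group and a three-membered cyclopropyl ring. In the other molecule O1 bears H1 and is joined to O4, and O4 is bonded to C2, which also bears O7 and a para-fluorophenyl ring. The step as drawn is `C[S:5]C1CC1.Fc1ccc([C:2](=[O:7])[O:4][OH:1])cc1>>C[S@:5](C1CC1)=[O:1].Fc1ccc([C:2]([OH:7])=[O:4])cc1`. The step drawn here, read from left to right, is an oxidation of a sulfide or thiophene at sulfur by a peracid. Reading the two sides, S5-O1 and H1-O7 form, while O1-H1 and O1-O4 break. C2-O7 drops to a single bond, and O4-C2 rises to a double bond. Oxygen O1 thus ends on sulfur, and H1 ends on O7.

The saddle point of this step and the minima on both sides were optimised at B3LYP-D3(BJ)/def2-SVP in the gas phase, and every other level is a single point on those geometries. How high does the saddle point stand over its starting molecules? How much depends on the starting point of the count? What does each other level give?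

Energies are given in electronic energy at B3LYP-D3(BJ)/def2-SVP in the gas phase, unless something else is named, and a barrier is counted from the separated molecules. For the saddle point of this step the calculation finds a 0.6 kcal/mol barrier in electronic energy above the separated molecules at B3LYP-D3(BJ)/def2-SVP in the gas phase. The two molecules also form a complex on the reactant side, and that minimum carries a 10.8 kcal/mol barrier in electronic energy above the complex of the two partners at B3LYP-D3(BJ)/def2-SVP in the gas phase. Counted from the complex of the two partners the barrier in electronic energy at B3LYP-D3(BJ)/def2-SVP in the gas phase is 10.2 kcal/mol higher than counted from the separated molecules. The depth of the complex is no sharp number here: in a double-zeta basis close partners borrow each other's basis functions, and that lowers both the complex and the transition state by a few kcal/mol against the separated molecules.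

Two further levels remain, one with a second basis set and one with another functional and basis set. B3LYP-D3(BJ)/6-31G(d) comes next among them. With the second basis set, the single points on those geometries give a 1.0 kcal/mol barrier in electronic energy above the separated molecules at B3LYP-D3(BJ)/6-31G(d)//B3LYP-D3(BJ)/def2-SVP in the gas phase. Its count from the complex appears as a 9.5 kcal/mol barrier in electronic energy above the complex of the two partners at B3LYP-D3(BJ)/6-31G(d)//B3LYP-D3(BJ)/def2-SVP in the gas phase. The remaining level, on the same geometries, brings a 12.6 kcal/mol barrier in electronic energy above the separated molecules at ωB97X-D/def2-TZVP//B3LYP-D3(BJ)/def2-SVP in the gas phase.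

The whole step has a second number, the energy between its two sides. The calculation arrives at a reaction energy in electronic energy between the separate, relaxed molecules of the two sides at B3LYP-D3(BJ)/def2-SVP in the gas phase that comes to -33.4 kcal/mol. With the second basis set comes a reaction energy in electronic energy between the separate, relaxed molecules of the two sides at B3LYP-D3(BJ)/6-31G(d)//B3LYP-D3(BJ)/def2-SVP in the gas phase that comes to -33.1 kcal/mol. The last level supplies a reaction energy in electronic energy between the separate, relaxed molecules of the two sides at ωB97X-D/def2-TZVP//B3LYP-D3(BJ)/def2-SVP in the gas phase that comes to -46.6 kcal/mol.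

How far does each other level stand from the barrier at the geometry's own level? In the same order of levels, set against B3LYP-D3(BJ)/def2-SVP, B3LYP-D3(BJ)/6-31G(d)//B3LYP-D3(BJ)/def2-SVP moves the barrier, counted from the separated molecules, by 0.4 kcal/mol, which counts as about the same, both in electronic energy in the gas phase. For the last of them, set against B3LYP-D3(BJ)/def2-SVP, ωB97X-D/def2-TZVP//B3LYP-D3(BJ)/def2-SVP raises the barrier, counted from the separated molecules, by 12.0 kcal/mol, both in electronic energy in the gas phase.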